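At the reactant end of the path stands `C[CH:3](O)[C:6](C)(O)[NH:5][CH2:1]N`, one open chain with no ring in it. Reading along the chain, C3 carries a methyl group, a hydroxyl group and one hydrogen, and it is bonded to C6. C6 carries a second methyl group and a second hydroxyl group, and it is bonded to N5. N5 is bonded to C1, and C1 carries an amino group and, among its hydrogens, H1.

The labelled reaction is `C[CH:3](O)[C:6](C)(O)[NH:5][CH2:1]N>>C[C-:6](O)/[NH+:5]=[CH:1]\N.C[CH2:3]O`. Two bonds break, C6-C3 and C1-H1, and one new bond forms, C3-H1. The chain thus comes apart into two molecules. One is `C[CH2:3]O`, which holds C3 and now also H1. The other is `C[C-:6](O)/[NH+:5]=[CH:1]\N`, drawn with a formal negative charge on C6 and a formal positive charge on N5. C3 keeps its methyl and hydroxyl groups, C6 keeps its methyl and hydroxyl groups and N5, and C1 keeps its amino group. H1 has to pass from C1 to C3.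

Energies and bond orders now come in. The level is B3LYP-D3(BJ)/def2-SVP in the gas phase and the energies are given in electronic energy, unless something else is named; a barrier is counted from the minimum at the reactant end of the path. The bond orders are of Wiberg's kind, in the IAO basis and the charges are IAO charges.

The atoms to watch are C6 and C3, which share the bond that breaks, and H1 on C1. 2% into the stretch of the path in which the bonds change, the electronic energy at B3LYP-D3(BJ)/def2-SVP in the gas phase stands at 31.0 kcal/mol above the minimum at the reactant end of the path; C3-H1 is 2.45 Å long (bond order 0.00), C6-C3 is 1.95 Å long (0.78), C1-H1 is 1.10 Å long (0.93).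

Next come the same atoms again, C6, C3 and H1, at a point on the climb. 51% into that stretch the energy stands at 68.3 kcal/mol; C3-H1 is 1.97 Å long (bond order 0.07), C6-C3 is 2.61 Å long (0.48), C1-H1 is 1.11 Å long (0.87).

At 51% of that stretch the path is not yet at its end: the energy there lies 25.2 kcal/mol above the minimum at the product end of the path. The calculation gives a reaction energy of 43.1 kcal/mol in electronic energy between the minima at the two ends of the path at B3LYP-D3(BJ)/def2-SVP in the gas phase.

Where does the transition state lie? The transition state lies at 78% of the stretch of the path in which the bonds change, and judged by how far the bond changes have come, the transition state is central.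

How does C6-C3 stand there beside the two bonds to H1? At the transition state, C6-C3 is further along than C3-H1, and at the transition state, C6-C3 is further along than C1-H1.

How high is the barrier? The climb comes out as a 78.3 kcal/mol barrier in electronic energy above the minimum at the reactant end of the path at B3LYP-D3(BJ)/def2-SVP in the gas phase, and beside it stands a 90.6 kcal/mol barrier in electronic energy above the minimum at the reactant end of the path at ωB97M-V/def2-TZVP//B3LYP-D3(BJ)/def2-SVP in the gas phase.

Do the three bonds change together or one after the other? Along the path C6-C3 changes before C3-H1, and along the path C6-C3 changes before C1-H1. Along the path C3-H1 and C1-H1 change together.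

And where along the stretch does each of them reach the middle of its change? C6-C3 is half changed at 53% of the stretch of the path in which the bonds change, C3-H1 is half changed at 79% of that stretch, and C1-H1 is half changed at 79% of that stretch. The path has a single stage. This step's reaction energy is better taken from ωB97M-V/def2-TZVP, which on the same geometries gives +54.9 kcal/mol.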